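`C=C/[CH:1]=[N+:4](/C)[O-:6].NC(=O)[CH:2]=[CH2:7]`

In one reactant, C1 bears a vinyl group and one hydrogen, while N4 bears a methyl group and O6; in the other, C2 bears a carbamoyl group and one hydrogen, and C7 is a methylene end: `C=C/[CH:1]=[N+:4](/C)[O-:6].NC(=O)[CH:2]=[CH2:7]>>C=C[C@H:1]1[N:4](C)[O:6][CH2:7][C@@H:2]1C(N)=O`. As drawn, from left to right, this step is a 1,3-dipolar cycloaddition of a nitrone to an alkene. The nitrone is an open chain in which C1 is double-bonded to N4. N4 carries a formal positive charge, and O6, singly bonded to N4, carries a formal negative charge. The alkene is an amide of acrylic acid: its C2-C7 double bond stands directly next to the carbonyl carbon of the carbamoyl group, and the amide nitrogen bears two hydrogens. The right side is a single neutral molecule with no formal charges, and it contains a saturated five-membered ring of C1, N4, O6, C7 and C2. Two bonds form: the new C1-C2 bond joins the two reactants through carbon, and the new O6-C7 bond joins the nitrone oxygen to the methylene end. C1-N4 drops to a single bond, and C2-C7 drops to a single bond. C1 and C2 are adjacent stereocentres in the product, each with its configuration specified in the drawing. Electronic energies in the gas phase are used throughout; the two levels differ in how the energy is computed, not in the structures: the geometries are those of B3LYP-D3(BJ)/def2-SVP; a reaction energy is the difference between the separate, relaxed molecules of the two sides. At B3LYP-D3(BJ)/def2-SVP this step's reaction energy is -24.2 kcal/mol; at ωB97M-V/def2-TZVP it is -29.7 kcal/mol; the shift is -5.5 kcal/mol. Among the 482 steps counted for this class, the shift has its median at -3.8 kcal/mol; -6.0 kcal/mol to -2.4 kcal/mol holds eight of ten; this step, one of those counted, lies inside that span. As to a further step of the class, the class's rule gives that step's reaction energy at ωB97M-V/def2-TZVP as the one at B3LYP-D3(BJ)/def2-SVP less 3.8 kcal/mol, usually to within 2.2 kcal/mol, as far as that span reaches from the median; what the margin covers is the shift's spread among the counted steps, not the error of either level. On this step: -24.2 kcal/mol less 3.8 kcal/mol gives -28.0 kcal/mol, where ωB97M-V/def2-TZVP gives -29.7 kcal/mol; the difference, 1.7 kcal/mol, is inside the margin.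

How often such an estimate holds was counted on some computed cases of the class; for further cases it may hold less often.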